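Notes to self on this one, reaction as drawn: `CC[CH:1]=[C:7]=O.ClC=[C:9]=[O:6]>>CC[C@H:1]1[C:7](=O)[O:6]/[C:9]1=C\Cl`. C1 carries an ethyl group and one hydrogen, and it is double-bonded to C7, the central carbon of its ketene, which also holds an oxygen with no label. On the other partner, C9 is the central carbon: it is double-bonded to O6 on one side and to a carbon bearing a chlorine and a hydrogen on the other. So the ethyl group sits directly on a reacting atom, while the chlorine sits on the neighbour of C9, a carbon with no label.

Now walk around the product, `CC[C@H:1]1[C:7](=O)[O:6]/[C:9]1=C\Cl`. It has a ring of four atoms: C1 is bonded to C7, C7 to O6, O6 to C9, and C9 back to C1. C7 still bears its own oxygen as a carbonyl group, and O6 is the ring oxygen next to it, so the ring is a lactone. C9 still has a double bond, now exocyclic, to the chlorine-bearing carbon, and the ethyl group is still on C1, which is a stereocentre as drawn.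

Bookkeeping for the step: C1-C9 forms between the two partners. C7-O6 forms as well, and that closes the ring. C1-C7 drops to a single bond. C9-O6 drops to a single bond. So the two ketenes play different parts: one adds through its carbon-carbon double bond, the other through its carbon-oxygen double bond.

Each number in a solvent rests on single points at the gas-phase geometries, in electronic energy at B3LYP-D3(BJ)/def2-SVP, and is set against the gas phase; the barrier is counted from the complex of the two partners; up to 0.5 kcal/mol counts as about the same. The calculation gives this step a barrier of 14.6 kcal/mol in the gas phase. The conductor-like model lowers the barrier by 9.4 kcal/mol in acetonitrile and lowers it by 5.0 kcal/mol in toluene. SMD lowers the barrier by 9.6 kcal/mol in acetonitrile and lowers it by 4.4 kcal/mol in toluene. For toluene SMD leaves the barrier 0.6 kcal/mol above the conductor-like model's, the larger of the two gaps between the models. Charges are IAO charges. The labelled atoms as drawn are C1 and C7 of the ethyl-bearing ketene and C9 and O6 of the chlorine-bearing ketene; at them C1-C9 and C7-O6 form, while C1-C7 and C9-O6 each drop to a single bond. Signs aside, the labelled atoms bear about as much charge at the transition state as at the reactant end of the path. Of every 100 steps computed alike whose labelled atoms bear about as much charge, signs aside, at the transition state, acetonitrile in the conductor-like model lowers the barrier in 54, leaves it about the same in 33 and raises it in 13: this step is one of the 54 with the lower barrier; in SMD acetonitrile lowers this step's barrier.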